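What has to be known about a ring that gives up sulfur dioxide? Begin at the reactant end of the path, with every bond still as drawn. The starting molecule is `COC[C@@H:8]1[CH:6]=[CH:1][CH2:5][S:9]1(=O)=O`, a five-membered ring in which the sulfur of a sulfone, S9, is bonded to two carbons, C8 and C5. C8 carries the methoxymethyl side chain and is a stereocentre; C5 is a plain methylene. Between them lies the ring's double bond, C6-C1, with C6 attached to C8 and C1 attached to C5.

The products are `COC/[CH:8]=[CH:6]/[CH:1]=[CH2:5]` and `O=[S:9]=O`. Reading one drawing against the other gives the list of changes. C8-S9 breaks. C5-S9 breaks. C8-C6 rises to a double bond, and so does C1-C5. C6-C1 drops to a single bond. So the ring opens at both of its links to sulfur, and the four carbons are left as an open chain with two double bonds.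

The drawings leave several things open. Do the two links to sulfur change together or one after the other, given that C8 bears a side chain and C5 bears only hydrogens? Where on the path does the transition state lie? How high is it?

Two conventions must be fixed if any answer is to mean something. For what follows, the charges are IAO charges and the bond orders are of Wiberg's kind, in the IAO basis. For the energies, the level is B3LYP-D3(BJ)/def2-SVP in the gas phase and the energies are given in electronic energy, unless something else is named; a barrier is counted from the minimum at the reactant end of the path.

Now walk along the path from the reactant end and watch the two distances from sulfur, one to the substituted carbon and one to the methylene, side by side. The place to stop is the top of the energy profile, where both bonds to sulfur can be inspected at once: at 43% of the stretch of the path in which the bonds change the electronic energy at B3LYP-D3(BJ)/def2-SVP in the gas phase is 19.9 kcal/mol above the minimum at the reactant end of the path, with C8-S9 at 2.31 Å (bond order 0.33), C5-S9 at 2.34 Å (0.34).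

A sceptic then asks whether one look at the top is enough to speak for the whole course of the two bonds. On the sequence, the calculation finds that along the path C5-S9 and C8-S9 change together.

What remains of the ring beyond the top? The thing to inspect next is again the pair of contacts from S9 to the two chain ends, further toward the product end: at 75% of the stretch of the path in which the bonds change the electronic energy at B3LYP-D3(BJ)/def2-SVP in the gas phase is 11.8 kcal/mol above the minimum at the reactant end of the path, with C8-S9 at 2.65 Å (bond order 0.09), C5-S9 at 2.77 Å (0.08).

The last question is the height, and how firmly it can be trusted. The path's own profile yields a 19.9 kcal/mol barrier in electronic energy above the minimum at the reactant end of the path at B3LYP-D3(BJ)/def2-SVP in the gas phase. A second treatment of the same geometries returns a 32.7 kcal/mol barrier in electronic energy above the minimum at the reactant end of the path at ωB97M-V/def2-TZVP//B3LYP-D3(BJ)/def2-SVP in the gas phase.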